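`COc1ccc([C:7](=[S:4])[O:2][c:9]2ccccc2)cc1`

C9-S4 has to be made and C9-O2 has to be broken in `COc1ccc([C:7](=[S:4])[O:2][c:9]2ccccc2)cc1>>COc1ccc([C:7]([S:4][c:9]2ccccc2)=[O:2])cc1`. As drawn, from left to right, this step is a 1,3 shift of an aryl group from oxygen to sulfur in O-aryl thiono compounds.

What is the molecule on the left? It is a thiono ester with C7 as its central carbon. C7 carries three partners: a benzene ring with a methoxy group para to C7, a double bond to S4, and a single bond to O2. O2 has two neighbours, C7 and C9, and C9 belongs to a phenyl ring. S4 has C7 as its sole neighbour.

How far apart are the atoms that must meet? S4 and C9 stand three bonds apart on the left, through C7 and O2.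

What is the molecule on the right? It is a thioester, an isomer of the molecule on the left. C9 passes from O2 to S4 and takes its phenyl ring along. S4 now links C7 to C9, and O2 ends as a terminal atom on C7.

What changes at C7? O2-C7 rises to a double bond, and C7-S4 drops to a single bond. The methoxy-bearing ring stays bonded to C7 on both sides.

What sits at the migrating carbon? C9 is a ring carbon with two ring neighbours, each of which bears a hydrogen. Its ring carries no substituent beyond O2 on the left or S4 on the right. C7 bears no hydrogen. Both molecules are neutral.

Each reaction energy is taken between the reactant and the product, each at its lowest located minimum; both levels are run on one set of geometries, from B3LYP-D3(BJ)/def2-SVP; all energies are electronic energies in the gas phase. The reaction energy of this step is -9.1 kcal/mol at B3LYP-D3(BJ)/def2-SVP, -11.7 kcal/mol at B3LYP-D3(BJ)/def2-TZVP; the shift is -2.6 kcal/mol. Within the class, over 253 counted steps, the same change of level shifts the reaction energy by -2.4 kcal/mol in the median, by -2.9 kcal/mol to -2.2 kcal/mol in eight of ten; this step, one of those counted, lies inside that span. With a further step of this class in hand, the class's rule gives that step's reaction energy at B3LYP-D3(BJ)/def2-TZVP as the one at B3LYP-D3(BJ)/def2-SVP less 2.4 kcal/mol, with a margin of 0.5 kcal/mol, that span's farthest reach from its median; such a margin covers the move from one level to the other and says nothing of the error left at the second. For this step the rule yields -9.1 kcal/mol less 2.4 kcal/mol, that is -11.5 kcal/mol; the calculation at B3LYP-D3(BJ)/def2-TZVP has -11.7 kcal/mol; the two values lie 0.2 kcal/mol apart, inside the margin; taken over unchanged, the value at B3LYP-D3(BJ)/def2-SVP would lie 2.6 kcal/mol from the one at B3LYP-D3(BJ)/def2-TZVP.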